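`C[C:4]1=[C:9](Cl)[C:7](=O)[C:3](=[O:5])[N:6]1C`

Let's take this step bond by bond. Two bonds have to break, N6-C3 and C3-C7, and the drawn structures show no new bond between atoms that were apart. Three more bonds of the ring change their order: N6-C4 rises to a double bond, C7-C9 rises to a double bond, and C9-C4 drops to a single bond. And C3-O5? It rises to a triple bond. You start from `C[C:4]1=[C:9](Cl)[C:7](=O)[C:3](=[O:5])[N:6]1C`, and you end with two molecules, `C/N=C(\C)C(Cl)=C=O` and `[C-:3]#[O+:5]`. Count the ring of the reactant: it has five atoms. In the product that ring is gone, and C3 leaves with O5 as carbon monoxide.

So how high is the saddle point of this step? And when you quote "the barrier", which number do you mean? Which kind of energy, which method, which medium?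

We need a convention to begin with: energies are given in electronic energy at ωB97M-V/def2-TZVP//B3LYP-D3(BJ)/def2-SVP in the gas phase, unless something else is named, and a barrier is counted from the reactant at its lowest located minimum. On that footing, the calculation assigns the step a barrier of 48.5 kcal/mol in electronic energy above the reactant at its lowest located minimum at ωB97M-V/def2-TZVP//B3LYP-D3(BJ)/def2-SVP in the gas phase.

Now walk through the kinds of energy, one at a time. Zero-point energy is the vibrational energy that a molecule keeps even in its lowest state. Include that term, and the step has a barrier of 44.9 kcal/mol in electronic energy with zero-point energy above the reactant at its lowest located minimum at ωB97M-V/def2-TZVP//B3LYP-D3(BJ)/def2-SVP in the gas phase.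

What about enthalpy? There you find a barrier of 45.8 kcal/mol in enthalpy above the reactant at its lowest located minimum at ωB97M-V/def2-TZVP//B3LYP-D3(BJ)/def2-SVP in the gas phase.

Next comes free energy, and you meet a barrier of 43.0 kcal/mol in free energy (harmonic, 1 atm) above the reactant at its lowest located minimum at ωB97M-V/def2-TZVP//B3LYP-D3(BJ)/def2-SVP in the gas phase. Treat the low modes in another way, and the computed value is a barrier of 43.7 kcal/mol in free energy (low modes after Grimme, 1 atm) above the reactant at its lowest located minimum at ωB97M-V/def2-TZVP//B3LYP-D3(BJ)/def2-SVP in the gas phase.

And the standard state? Change it, and you can read off a barrier of 43.0 kcal/mol in free energy (harmonic, 1 M) above the reactant at its lowest located minimum at ωB97M-V/def2-TZVP//B3LYP-D3(BJ)/def2-SVP in the gas phase. With the other treatment of the low modes, you have a barrier of 43.7 kcal/mol in free energy (low modes after Grimme, 1 M) above the reactant at its lowest located minimum at ωB97M-V/def2-TZVP//B3LYP-D3(BJ)/def2-SVP in the gas phase.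

Now leave the kind of energy and change the method. Keeping the structures of the saddle point and of the minima on both sides as B3LYP-D3(BJ)/def2-SVP gave them, the barrier in electronic energy above the reactant at its lowest located minimum in the gas phase is 51.1 kcal/mol at B3LYP-D3(BJ)/def2-SVP, 46.3 kcal/mol at B3LYP-D3(BJ)/def2-TZVP, 48.8 kcal/mol at M06-2X/def2-TZVP, 55.5 kcal/mol at PBE0-D3(BJ)/def2-TZVP and 48.5 kcal/mol at ωB97M-V/def2-TZVP.

Take those methods in turn, each beside the one that made the geometry. Set against B3LYP-D3(BJ)/def2-SVP, B3LYP-D3(BJ)/def2-TZVP//B3LYP-D3(BJ)/def2-SVP lowers the barrier, counted from the reactant at its lowest located minimum, by 4.8 kcal/mol, both in electronic energy in the gas phase. Next, set against B3LYP-D3(BJ)/def2-SVP, M06-2X/def2-TZVP//B3LYP-D3(BJ)/def2-SVP lowers the barrier, counted from the reactant at its lowest located minimum, by 2.3 kcal/mol, both in electronic energy in the gas phase. And then, set against B3LYP-D3(BJ)/def2-SVP, PBE0-D3(BJ)/def2-TZVP//B3LYP-D3(BJ)/def2-SVP raises the barrier, counted from the reactant at its lowest located minimum, by 4.4 kcal/mol, both in electronic energy in the gas phase.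

One question remains: what does a surrounding medium do to the number? The calculation tries two solvents, with two continuum models for each. For the first solvent, going from the gas phase to a conductor-like polarizable continuum model of toluene at B3LYP-D3(BJ)/def2-SVP, in electronic energy, raises the barrier, counted from the reactant at its lowest located minimum, by 3.4 kcal/mol, and going from the gas phase to the SMD (solvation model based on density) continuum model of toluene at B3LYP-D3(BJ)/def2-SVP, in electronic energy, raises the barrier, counted from the reactant at its lowest located minimum, by 5.1 kcal/mol. For the second, going from the gas phase to a conductor-like polarizable continuum model of acetonitrile at B3LYP-D3(BJ)/def2-SVP, in electronic energy, raises the barrier, counted from the reactant at its lowest located minimum, by 6.5 kcal/mol, and going from the gas phase to the SMD (solvation model based on density) continuum model of acetonitrile at B3LYP-D3(BJ)/def2-SVP, in electronic energy, raises the barrier, counted from the reactant at its lowest located minimum, by 8.3 kcal/mol.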